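The bonds to be made and broken can be read off the labels in this reaction: `FC(F)(F)c1ccc([N:8]=[N+:9]=[N-:5])cc1.C[CH:6]=[CH2:3]>>C[C@@H:6]1[N:8](c2ccc(C(F)(F)F)cc2)[N:9]=[N:5][CH2:3]1`. As drawn, from left to right, this step is a 1,3-dipolar cycloaddition of an azide to an alkene.

Two new bonds have to be made, N8-C6 and N5-C3, and each joins a nitrogen of one molecule to a carbon of the other. To pay for them, C6-C3, the double bond of the alkene, drops to a single bond, and N8-N9 of the azide drops to a single bond as well. N5-N9 is drawn as a double bond on both sides of the arrow.

The azide, `[N-:5]=[N+:9]=[N:8]c1ccc(C(F)(F)F)cc1`, is para-trifluoromethylphenyl azide. Its three nitrogens form an unbranched chain. N8 is the nitrogen attached to the benzene ring, and it carries no formal charge. N9, in the middle of the chain, carries the plus charge, and N5, at the end of the chain, carries the minus charge. The trifluoromethyl group stands on the ring carbon opposite N8, away from every bond that changes.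

The alkene, `[CH2:3]=[CH:6]C`, is propene. C3 is its methylene end, with two hydrogens. C6 is the inner alkene carbon, with one hydrogen and the methyl group. The two ends of each molecule differ, so the pairing matters: the end nitrogen N5 joins the methylene carbon C3, and N8, with its aryl group, joins C6, with its methyl group.

What is new in the product, `C[C@H:6]1[CH2:3][N:5]=[N:9][N:8]1c1ccc(C(F)(F)F)cc1`, is a five-membered ring of three nitrogens and two carbons, with no formal charge on any atom. N8 bears the aryl group as a ring atom, and C6 is now a stereocentre, drawn with one configuration.

Both barriers are electronic energies in the gas phase, counted from the separated molecules, on geometries from B3LYP-D3(BJ)/def2-SVP. This step's barrier is 19.1 kcal/mol at B3LYP/def2-SVP and 12.2 kcal/mol at B3LYP-D3(BJ)/def2-SVP: it moves by -6.9 kcal/mol. Of its class 443 steps are computed alike: for them that move has a median of -7.8 kcal/mol, and eight of ten lie between -9.4 kcal/mol and -6.3 kcal/mol: this step lies inside that span. For a next step of this class computed alike: add the class's median to the barrier at B3LYP/def2-SVP and allow for 1.6 kcal/mol: so near the sum came to the barrier at B3LYP-D3(BJ)/def2-SVP in eight of ten or more of these steps. Held against this step: the sum, 11.3 kcal/mol, lies 0.9 kcal/mol from the barrier at B3LYP-D3(BJ)/def2-SVP, 12.2 kcal/mol: inside the allowance.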